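What happens to the bonds in `C[CH:5](O)[C:3]1=[N:4]C=C(N)C1>>C[CH:5](O)[N+:4]1=[C-:3]CC(N)=C1`, and where does the barrier of this step stand among steps of its class? The bond C5-N4 has to form and the bond C5-C3 has to break. Sorted by what happens to the bonds, this step stands with steps that start from one molecule, from two public data sets, recomputed alike, in which likewise a carbon-nitrogen bond forms and a carbon-carbon bond breaks. The sorting looks at the changing bonds and at which of them share an atom, at nothing beyond in the molecule; the members hold up to 10 non-hydrogen atoms. The reactant is built on a five-membered ring of four carbons and one nitrogen, N4. Within the ring, C3 carries a double bond to N4, and its other ring neighbour is a methylene carbon. The second ring neighbour of N4 is a carbon with one hydrogen, double-bonded to the ring carbon that bears an amino group, and that carbon is joined to the methylene carbon. Outside the ring, C3 bears C5, a saturated carbon with a methyl group, a hydroxyl group and one hydrogen. N4 bears no substituent in the reactant. C3 and N4 are directly bonded, and the two changing bonds share C5. The product has C5 on N4, which now bears a formal positive charge; C3 bears a formal negative charge and has no substituent, its bonds going to N4 and the methylene carbon alone. Geometries from B3LYP-D3(BJ)/def2-SVP; on them electronic energies in the gas phase, barriers from the minimum at the reactant end of the path. At B3LYP/def2-SVP this step's barrier is 88.7 kcal/mol, at B3LYP-D3(BJ)/def2-SVP 88.3 kcal/mol: a move by -0.4 kcal/mol. In its class, 297 steps computed alike, the same change comes to -0.3 kcal/mol in the median and to between -1.0 kcal/mol and +0.4 kcal/mol in eight of ten: this step lies inside that span. The class's median move is small, -0.3 kcal/mol, so it is the allowance that counts; for a next step computed alike expect the barrier at B3LYP-D3(BJ)/def2-SVP within 0.7 kcal/mol of its barrier at B3LYP/def2-SVP plus the class's median: it held in eight of ten or more of these steps. Left as it stands, this step's 88.7 kcal/mol at B3LYP/def2-SVP lies 0.4 kcal/mol from its barrier at B3LYP-D3(BJ)/def2-SVP; once the median is added the distance is 0.1 kcal/mol (the sum: 88.4 kcal/mol): within the allowance. The 297 steps counted include this step.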